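On seeing the two structures, the forecaster thought of a substitution in which the oxygen would come in opposite the bromine while the bromine leaves. You have the same drawings in front of you, so look at them. One molecule is `CC[O-:2]`, an anion with its formal charge on O2. The other is `CC[CH:4]([Br:5])CC`, where C4 bears Br5, one hydrogen and two ethyl groups. The O2-C4 bond forms and the C4-Br5 bond breaks, giving `CCOC(CC)CC` and `[Br-]`.

What did the forecaster make of the two ethyl groups? The forecaster reasoned that they would get in the way of the incoming oxygen and would push electron density toward C4. It reasoned that both effects should make the barrier greater than at a primary carbon. The forecaster judged the anion to be hard and localized and the bromide to be a good leaving group, so that the intrinsic part of the barrier should be moderate. The forecaster assumed that the complex of the two molecules would be shallow in this medium, and that is the point from which its guessed barrier was counted.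

And the geometry? The forecaster expected the bond to bromine to be stretched at the saddle point. It expected the new bond to oxygen to be still long there, since the oxygen was thought to be kept away by the ethyl groups. The forecaster concluded that both bonds would have travelled like fractions of their way and that the charge would be shared between oxygen and bromine, so that the transition state should be central.

Now to the calculation, and names come at the start: partner A is `CC[O-:2]`, which bears O2, and partner B is `CC[CH:4]([Br:5])CC`, which bears C4 and Br5. Begin with the geometry of the breaking bond. The optimised structures show C4-Br5 at 2.04 Å at the reactant end of the path and then C4-Br5 at 2.42 Å at the transition state. The forecast of 2.45 Å for C4-Br5 came out 0.03 Å too long, which counts as a hit. How close has the oxygen come at that point? The saddle point has O2-C4 at 2.47 Å, and the ether ends with O2-C4 at 1.44 Å at the product end of the path. On this second distance, the blind forecast of 2.05 Å for O2-C4 at the transition state came out 0.42 Å too short.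

Next you need an energy, and with it a convention: unless something else is named, an energy here is an enthalpy at ωB97M-V/def2-TZVP on geometries from B3LYP-D3(BJ)/ma-def2-SVP (with p functions on hydrogen) in a conductor-like polarizable continuum model of acetonitrile, and a barrier is counted from the complex of the two partners; the geometries were optimised in that medium too. How high is the climb? Several functionals were tried on the same geometries, and the barrier in enthalpy above the complex of the two partners in a conductor-like polarizable continuum model of acetonitrile, always with the saddle point and the minima on both sides as optimised at B3LYP-D3(BJ)/ma-def2-SVP (with p functions on hydrogen), comes to 7.2 kcal/mol at B3LYP-D3(BJ)/ma-def2-SVP (with p functions on hydrogen), 6.1 kcal/mol at B3LYP-D3(BJ)/def2-TZVP, 8.7 kcal/mol at PBE0-D3(BJ)/def2-TZVP, 10.5 kcal/mol at ωB97X-D/def2-TZVP and 9.3 kcal/mol at ωB97M-V/def2-TZVP. As to that height, the blind forecast of 21.0 kcal/mol for the barrier in enthalpy above the complex of the two partners at ωB97M-V/def2-TZVP//B3LYP-D3(BJ)/ma-def2-SVP (with p functions on hydrogen) in a conductor-like polarizable continuum model of acetonitrile came out 11.7 kcal/mol too high.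

What remains is the look of the transition state, which calls for bond orders. A word on their meaning: the bond orders are of Wiberg's kind, in the IAO basis and the charges are IAO charges, at B3LYP-D3(BJ)/ma-def2-SVP (with p functions on hydrogen). In the computed structure, O2-C4 stands at 17% of its change in bond order at the transition state, while C4-Br5 stands at 41% of its change in bond order. The forecaster had guessed like fractions, but by this measure the breaking bond has travelled further than the forming one. You can also take the two at once: on average the two forming and breaking bonds stand at 29% of their change in bond order. Where does that put the saddle point along the way from reactants to products? The blind forecast that the transition state would be central does not hold: the transition state is early.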